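In `COc1cccc([C:1]([CH:5]=[CH2:8])=[N+:6]=[N-:4])c1>>COc1cccc([C:1]2=[CH:5][CH2:8][N:4]=[N:6]2)c1`, which bonds have to be made and broken among C1, C5, C8, N4 and N6?

The step drawn here, read from left to right, is a 1,5-electrocyclisation of a vinyldiazo compound to a 3H-pyrazole.

C8-N4 is the one bond that has to be made. Nothing has to be broken outright: every pair of atoms joined on the left stays joined on the right. The rest of the change lies in the bond orders, and we can read it from the drawing if we take the left-hand molecule piece by piece.

C1 is the central carbon of that molecule, and it bears three groups. One is a benzene ring, which carries a methoxy group meta to C1. The second is the vinyl group, made of C5, with one hydrogen, and C8, a methylene end with two hydrogens. The third is the diazo group, in which N6 is bonded to C1, and N4 is bonded to N6 alone. N6 carries a formal positive charge and N4 a formal negative charge. Read along the chain, the atoms run C8, C5, C1, N6, N4, an open chain with C8 and N4 at its two ends, so joining those ends closes a ring.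

C5-C1 rises to a double bond, and C8-C5 and C1-N6 each drop to a single bond. N6-N4 is drawn as a double bond on both sides.

The product has a new five-membered ring of three carbons and two nitrogens, with no formal charges. In it, C8 bears its two hydrogens and the new bond to N4, C5 bears its one hydrogen, and C1 bears the benzene ring. No hydrogen changes its atom, and the methoxy group stands where it stood.

Both barriers count from the reactant at its lowest located minimum, at B3LYP-D3(BJ)/def2-SVP in the gas phase, with geometries and harmonic frequencies of that level; in this class one molecule passes through the saddle point. Vibrations keep half a quantum each even at absolute zero: the zero-point energy; its change on the way to the saddle point goes into the barrier. This reaction's barrier: 23.9 kcal/mol in electronic energy, 23.0 kcal/mol with zero-point energy; the correction is -0.9 kcal/mol. 57 reactions of the class are counted: their median correction is -1.0 kcal/mol, and four of five run from -1.2 kcal/mol to -0.8 kcal/mol. What to try on a further reaction of the class: take off 1.0 kcal/mol, allow a margin of 0.2 kcal/mol; at least four cases in five stayed inside that. Here: 23.9 kcal/mol less 1.0 kcal/mol leaves 22.9 kcal/mol, against 23.0 kcal/mol computed: 0.1 kcal/mol apart, inside the margin.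

How often such an estimate holds was counted on some computed cases of the class; for further cases it may hold less often.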